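What has to be known about a methyl group that changes its nitrogen? Start at the reactant end of the path, with every bond still as drawn. The reactant is `C/[C:4](=[O+:8]/[NH-:9])[N:1](C)[CH3:7]`. Carbon C4 carries a methyl group, the oxygen O8 and the nitrogen N1. O8 is drawn with a positive formal charge and is bonded to N9, which carries one hydrogen and a negative formal charge. N1 holds two methyl groups, and one of them is C7.

The product is `C/[C:4]([O:8][NH:9][CH3:7])=[N:1]/C`. Here C7 sits on N9, and N1 keeps a single methyl group. Reading one drawing against the other, C7-N9 forms and C7-N1 breaks. In the same step C4-N1 rises to a double bond, and C4-O8 drops to a single bond. The formal charges on O8 and N9 are gone in the product as drawn.

That much the drawings tell. They leave several things open. How high is the climb? Where on the path does the top lie? Does the methyl carbon pass through any resting place between the two nitrogens? And at what points do the old bond and the new bond reach the middle of their change?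

Two conventions are needed to make the answers readable. On the energies: energies are given in electronic energy at B3LYP-D3(BJ)/def2-SVP in the gas phase, unless something else is named, and a barrier is counted from the minimum at the reactant end of the path. On the bonds: by bond order is meant the Wiberg bond order in the IAO basis.

The place to look now is C7 and its two nitrogen neighbours, near the start of the stretch. In the calculation, 4% into the stretch of the path in which the bonds change, the electronic energy at B3LYP-D3(BJ)/def2-SVP in the gas phase stands at 28.8 kcal/mol above the minimum at the reactant end of the path; C7-N9 is 2.42 Å long (bond order 0.09), C7-N1 is 1.68 Å long (0.89).

Next comes the question of a resting place. As computed, the path runs in one stage.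

Then the top of the path has to be located. By position along the path, the transition state comes at 40% of the stretch of the path in which the bonds change. A second way to place it is by the bonds themselves: judged by how far the bond changes have come, the transition state is central.

What do the atoms around C7 look like at that place? There, 40% into the stretch of the path in which the bonds change, the electronic energy at B3LYP-D3(BJ)/def2-SVP in the gas phase stands at 51.1 kcal/mol above the minimum at the reactant end of the path; C7-N9 is 2.24 Å long (bond order 0.47), C7-N1 is 2.08 Å long (0.47).

Now the two midpoints, each taken for itself. For the bond to the old nitrogen, C7-N1 reaches half of its change at 38% of the stretch of the path in which the bonds change. For the bond to the new nitrogen, C7-N9 reaches half of its change at 45% of that stretch.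

The product end still has to be inspected, again at C7 and its two nitrogens. Close to the end of the stretch, 96% into the stretch of the path in which the bonds change, the electronic energy at B3LYP-D3(BJ)/def2-SVP in the gas phase stands at 6.8 kcal/mol above the minimum at the reactant end of the path; C7-N9 is 1.75 Å long (bond order 0.94), C7-N1 is 2.53 Å long (0.03).

What remains is the height of the climb as a single figure. The path's own geometry level yields a barrier in electronic energy above the minimum at the reactant end of the path at B3LYP-D3(BJ)/def2-SVP in the gas phase that comes to 51.1 kcal/mol. A sceptic asks whether that figure depends on one method alone, and the same geometries evaluated a second time show a barrier in electronic energy above the minimum at the reactant end of the path at ωB97M-V/def2-TZVP//B3LYP-D3(BJ)/def2-SVP in the gas phase that comes to 52.5 kcal/mol.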